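`C[Si](C)(C)O[CH2:6][CH2:1][S@@:8](C)=[O:3]`

Which bonds change in this step, and how high is its barrier? A trimethylsilyloxy group sits on C6 and a methylsulfinyl group on its neighbour C1, as the step drawn in full shows: `C[Si](C)(C)O[CH2:6][CH2:1][S@@:8](C)=[O:3]>>C[S:8][OH:3].C[Si](C)(C)O[CH:6]=[CH2:1]`. The step drawn here, read from left to right, is a sulfoxide syn elimination. The reactant `C[S@@:8](=[O:3])[CH2:1][CH2:6]O[Si](C)(C)C` is a two-carbon chain with a heteroatom group at each end. C1 is a methylene carbon, joined to C6 and to the sulfur S8. C6 bears the silyl ether oxygen, the hydrogen H6 and one further hydrogen. S8 carries a methyl group, the oxygen O3 and C1, and it is a stereocentre as drawn. The silicon stands one oxygen away from C6 and carries three methyl groups; none of its bonds changes. Five atoms react: C1, C6, H6, O3 and S8. Along the chain of bonds, O3 is joined to S8, S8 to C1, C1 to C6 and C6 to H6. Two bonds break: H6-C6 and C1-S8. One bond forms: H6-O3. C6-C1 rises to a double bond, and S8-O3 drops to a single bond. The step gives two molecules. One is `C[S:8][OH:3]`, where S8 keeps its methyl group and O3, which now bears the former H6. The other is `[CH2:1]=[CH:6]O[Si](C)(C)C`, whose new feature is the double bond between C6 and C1: C6 now bears the silyl ether oxygen and one hydrogen, and C1 is a terminal methylene carbon. Geometries from B3LYP-D3(BJ)/def2-SVP; on them electronic energies in the gas phase, barriers from the reactant at its lowest located minimum. The barrier of this step: 39.3 kcal/mol at M06-2X/def2-TZVP; 40.1 kcal/mol at ωB97M-V/def2-TZVP; the move, +0.8 kcal/mol. Its class, 48 steps computed alike, has a median of +1.6 kcal/mol for that change, with eight of ten from +1.1 kcal/mol to +1.8 kcal/mol: this step lies under the lower end of that span. In eight of ten or more of these steps the class's median, added to the barrier at M06-2X/def2-TZVP, gave the barrier at ωB97M-V/def2-TZVP to within 0.5 kcal/mol: on a next step of the class computed alike allow for that much. On this step itself 39.3 kcal/mol with the median added gives 40.9 kcal/mol, 0.8 kcal/mol from the 40.1 kcal/mol at ωB97M-V/def2-TZVP: outside that allowance; with nothing added the two barriers lie 0.8 kcal/mol apart; this step is one of the 48 steps counted.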